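A: Look at `c1cc([C@H:4]([CH:8]=[CH2:2])[O:7][C:6]#[N:3])co1` as drawn. C4 carries three groups: a furan ring, the vinyl group C8-C2, and the oxygen O7 of a cyanate group, whose carbon C6 is triply bonded to N3.

B: And the product?

A: `c1cc(/[CH:4]=[CH:8]/[CH2:2][N:3]=[C:6]=[O:7])co1`. The bond N3-C2 forms and O7-C4 breaks. C4-C8 and C6-O7 rise to double bonds, C6-N3 drops from a triple to a double bond, and C8-C2 drops to a single bond. The reacting atoms form a ring of six atoms at the transition state.

B: What would one say about the energies from the structures alone?

A: The forecaster reasoned that the cumulated isocyanate group should be much more stable than the cyanate. It also expected the new double bond next to the furan ring to add stabilization in the product. For the climb, the forecaster argued that the furan ring would stabilize positive character developing at C4. It thought that the open terminal carbon C2 would let nitrogen approach easily, so the barrier should lie below that of all-carbon shifts of this kind.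

B: Before any energy, what is the convention?

A: Here barriers are counted from the reactant at its lowest located minimum; unless something else is named they are given in electronic energy, in the gas phase, at ωB97M-V/def2-TZVP//B3LYP-D3(BJ)/def2-SVP.

B: How high, then, is the climb?

A: The saddle point has a barrier in electronic energy above the reactant at its lowest located minimum at ωB97M-V/def2-TZVP//B3LYP-D3(BJ)/def2-SVP in the gas phase that comes to 14.6 kcal/mol.

B: Against the estimate?

A: The blind forecast of 21.0 kcal/mol for the barrier in electronic energy above the reactant at its lowest located minimum at ωB97M-V/def2-TZVP//B3LYP-D3(BJ)/def2-SVP in the gas phase lies 6.4 kcal/mol over the calculated value.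

B: And the energy of the whole step?

A: On that side, the blind forecast of -30.0 kcal/mol for the reaction energy in electronic energy between the separate, relaxed molecules of the two sides at ωB97M-V/def2-TZVP//B3LYP-D3(BJ)/def2-SVP in the gas phase lies 0.9 kcal/mol under the calculated value and counts as a hit.

B: Is the lowest minimum the only place to count from?

A: The path itself ends in a minimum of its own, and from there one finds a barrier in electronic energy above the minimum at the reactant end of the path at ωB97M-V/def2-TZVP//B3LYP-D3(BJ)/def2-SVP in the gas phase that comes to 14.7 kcal/mol.

B: What do other levels say on the same geometries?

A: Keeping the structures of the saddle point and of the minima on both sides as B3LYP-D3(BJ)/def2-SVP gave them, the barrier in electronic energy above the reactant at its lowest located minimum in the gas phase is 9.1 kcal/mol at B3LYP-D3(BJ)/def2-SVP, 7.6 kcal/mol at B3LYP-D3(BJ)/6-31G(d), 10.3 kcal/mol at PBE0-D3(BJ)/def2-TZVP and 14.6 kcal/mol at ωB97M-V/def2-TZVP.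

B: Against the geometry's own level?

A: Going from B3LYP-D3(BJ)/def2-SVP to B3LYP-D3(BJ)/6-31G(d)//B3LYP-D3(BJ)/def2-SVP, in electronic energy in the gas phase, lowers the barrier, counted from the reactant at its lowest located minimum, by 1.5 kcal/mol. In turn, going from B3LYP-D3(BJ)/def2-SVP to PBE0-D3(BJ)/def2-TZVP//B3LYP-D3(BJ)/def2-SVP, in electronic energy in the gas phase, raises the barrier, counted from the reactant at its lowest located minimum, by 1.2 kcal/mol.

B: Now a surrounding medium.

A: For toluene, going from the gas phase to a conductor-like polarizable continuum model of toluene at B3LYP-D3(BJ)/def2-SVP, in electronic energy, lowers the barrier, counted from the reactant at its lowest located minimum, by 2.4 kcal/mol, and going from the gas phase to the SMD (solvation model based on density) continuum model of toluene at B3LYP-D3(BJ)/def2-SVP, in electronic energy, lowers the barrier, counted from the reactant at its lowest located minimum, by 2.7 kcal/mol.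

B: And acetonitrile?

A: Going from the gas phase to a conductor-like polarizable continuum model of acetonitrile at B3LYP-D3(BJ)/def2-SVP, in electronic energy, lowers the barrier, counted from the reactant at its lowest located minimum, by 4.6 kcal/mol, and going from the gas phase to the SMD (solvation model based on density) continuum model of acetonitrile at B3LYP-D3(BJ)/def2-SVP, in electronic energy, lowers the barrier, counted from the reactant at its lowest located minimum, by 5.2 kcal/mol.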